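Look at what sits on the carbons that join up in `N#C[C:5]1=[CH:9][CH:1]=[CH:8]C1.N#C[C:6]#[CH:3]>>N#C[C@:5]12C[C@H:8]([CH:1]=[CH:9]1)[CH:3]=[C:6]2C#N`: C5 and C6 each carry a cyano group, while C8 and C3 each carry a hydrogen. The step drawn here, read from left to right, is a Diels-Alder reaction with an alkyne as the dienophile. The left side holds two molecules. One is a cyclopentadiene, a five-membered ring with double bonds at C5-C9 and C1-C8, closed by an unlabelled methylene carbon between C8 and C5. The other is cyanoacetylene, with its triple bond at C6-C3. The right side holds one molecule, a bicyclic diene. Two new bonds stand in it: C5-C6 forms and C8-C3 forms. C5-C9 drops to a single bond, C1-C8 drops to a single bond, C9-C1 rises to a double bond, and C6-C3 drops to a double bond. A ring of six carbons runs through C5, C9, C1, C8, C3 and C6, and the methylene carbon bridges C5 and C8 across it. C5 has four carbon neighbours in the product: the cyano carbon, the methylene carbon, C9 and C6. C8 has three carbon neighbours, the methylene carbon, C1 and C3, plus its hydrogen. The two cyano groups stand on neighbouring carbons, one at a bridgehead and the other on a double bond. A reaction energy is the difference between the separate, relaxed molecules of the two sides; the energies are electronic, in the gas phase; one set of geometries, optimised at B3LYP-D3(BJ)/def2-SVP, serves both levels. This step's reaction energy reads -30.3 kcal/mol at B3LYP-D3(BJ)/def2-SVP and -24.5 kcal/mol at B3LYP-D3(BJ)/def2-TZVP, a shift of +5.8 kcal/mol. Over 121 counted steps of this class, shifts run from +4.9 kcal/mol to +8.3 kcal/mol in eight cases of ten, with a median of +5.7 kcal/mol; this step, one of those counted, lies inside that span. As to a further step of the class, the class's rule gives that step's reaction energy at B3LYP-D3(BJ)/def2-TZVP as the one at B3LYP-D3(BJ)/def2-SVP plus 5.7 kcal/mol, usually to within 2.6 kcal/mol (how far that span reaches from its median); it is the shift's spread that the margin measures: how near either level comes to the true value is another matter. On this step: -30.3 kcal/mol plus 5.7 kcal/mol gives -24.6 kcal/mol, against -24.5 kcal/mol at B3LYP-D3(BJ)/def2-TZVP, 0.1 kcal/mol away, inside the margin.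

How often such an estimate holds was counted on some computed cases of the class; for further cases it may hold less often.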